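A: On the left of `FC(F)(F)c1ccc([C:8]([CH2:5][CH2:1][CH:4]=[CH2:7])=[CH2:3])cc1>>FC(F)(F)c1ccc([C:8](=[CH2:5])[CH2:3][CH2:7][CH:4]=[CH2:1])cc1`, a benzene ring with a trifluoromethyl group sits on C8, and C8 carries the methylene end C3 by a double bond. C8 also holds C5. C5 and C1 are two methylene carbons joined to each other, C1 is joined to C4, and C4 is double-bonded to the methylene end C7.

B: And what changes on the way to the right-hand side?

A: C7-C3 forms and C1-C5 breaks. C5-C8 rises to a double bond, and so does C4-C1. C7-C4 drops to a single bond, and so does C8-C3. The benzene ring stays on C8. At the saddle point the reacting atoms form a ring of six atoms, a boat.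

The step drawn here, read from left to right, is a Cope rearrangement. The molecules on the two sides of this step are the same, though atoms have changed places: the step is degenerate.

B: How high does the saddle point stand, and how many numbers can claim the name barrier?

A: For a start, unless the sentence names something else, read every energy as electronic energy at ωB97M-V/def2-TZVP on geometries from B3LYP-D3(BJ)/def2-SVP in the gas phase and every barrier as measured from the reactant at its lowest located minimum. The step then has a barrier that comes to 44.4 kcal/mol above the reactant at its lowest located minimum, in electronic energy at ωB97M-V/def2-TZVP//B3LYP-D3(BJ)/def2-SVP in the gas phase.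

B: And with zero-point energy?

A: The step shows a barrier that comes to 43.4 kcal/mol above the reactant at its lowest located minimum, in electronic energy with zero-point energy at ωB97M-V/def2-TZVP//B3LYP-D3(BJ)/def2-SVP in the gas phase.

B: Enthalpy?

A: Here the step has a barrier that comes to 42.8 kcal/mol above the reactant at its lowest located minimum, in enthalpy at ωB97M-V/def2-TZVP//B3LYP-D3(BJ)/def2-SVP in the gas phase.

B: Free energy, then?

A: The calculation places it at a barrier that comes to 44.9 kcal/mol above the reactant at its lowest located minimum, in free energy (harmonic, 1 atm) at ωB97M-V/def2-TZVP//B3LYP-D3(BJ)/def2-SVP in the gas phase.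

B: What about the low modes?

A: Treated apart, they give a barrier that comes to 44.3 kcal/mol above the reactant at its lowest located minimum, in free energy (low modes after Grimme, 1 atm) at ωB97M-V/def2-TZVP//B3LYP-D3(BJ)/def2-SVP in the gas phase.

B: What does the standard state refer to?

A: The standard state of a free energy for a dissolved species is the fixed concentration to which that species is referred. On that footing the harmonic treatment has a barrier that comes to 44.9 kcal/mol above the reactant at its lowest located minimum, in free energy (harmonic, 1 M) at ωB97M-V/def2-TZVP//B3LYP-D3(BJ)/def2-SVP in the gas phase. The low-mode treatment has a barrier that comes to 44.3 kcal/mol above the reactant at its lowest located minimum, in free energy (low modes after Grimme, 1 M) at ωB97M-V/def2-TZVP//B3LYP-D3(BJ)/def2-SVP in the gas phase.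

B: Now keep the structures and vary the method. What comes out?

A: Level after level on the same structures (the saddle point and the minima on both sides, from B3LYP-D3(BJ)/def2-SVP), the barrier in electronic energy above the reactant at its lowest located minimum in the gas phase reads 38.0 kcal/mol at B3LYP-D3(BJ)/def2-SVP, 37.7 kcal/mol at B3LYP-D3(BJ)/6-31G(d), 40.4 kcal/mol at PBE0-D3(BJ)/def2-SVP, 45.5 kcal/mol at ωB97X-D/def2-SVP and 44.4 kcal/mol at ωB97M-V/def2-TZVP.

B: And each one against the level of the geometry?

A: Taking them in turn, set against B3LYP-D3(BJ)/def2-SVP, B3LYP-D3(BJ)/6-31G(d)//B3LYP-D3(BJ)/def2-SVP moves the barrier, counted from the reactant at its lowest located minimum, by 0.3 kcal/mol: the two values count as about the same; both barriers are in electronic energy in the gas phase. Next, set against B3LYP-D3(BJ)/def2-SVP, PBE0-D3(BJ)/def2-SVP//B3LYP-D3(BJ)/def2-SVP raises the barrier, counted from the reactant at its lowest located minimum, by 2.4 kcal/mol; both barriers are in electronic energy in the gas phase. Then, set against B3LYP-D3(BJ)/def2-SVP, ωB97X-D/def2-SVP//B3LYP-D3(BJ)/def2-SVP raises the barrier, counted from the reactant at its lowest located minimum, by 7.5 kcal/mol; both barriers are in electronic energy in the gas phase.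

B: Where does the step lead?

A: The path has a 1.8 kcal/mol reaction energy between the minima at the two ends of the path, in electronic energy at B3LYP-D3(BJ)/def2-SVP in the gas phase. It also has a 1.9 kcal/mol reaction energy between the minima at the two ends of the path, in electronic energy at ωB97M-V/def2-TZVP//B3LYP-D3(BJ)/def2-SVP in the gas phase.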